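Let us start with what is on the board. The first molecule is `C1CC12[CH:3]=[CH:8][CH:5]=[CH:9]2`, a five-membered ring with one double bond between C3 and C8 and another between C5 and C9, and with the C8-C5 single bond joining them. The fifth ring atom is a saturated carbon that also belongs to a cyclopropane, which makes it a spiro centre. C3 and C9 each stand right beside that spiro carbon, and each carries one hydrogen. The second molecule is `COC(OC)[CH:1]=[O:4]`. Here C1 carries a hydrogen, a double bond to O4 and a dimethoxymethyl group, a single carbon with two methoxy groups on it. O4 carries nothing else.

Now we join them and write `C1CC12[CH:3]=[CH:8][CH:5]=[CH:9]2.COC(OC)[CH:1]=[O:4]>>COC(OC)[C@H:1]1[C@@H:3]2C3(CC3)[C@@H:9]([CH:5]=[CH:8]2)[O:4]1`.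

We read the changes off that drawing. Two new bonds form, C3-C1 and C9-O4, and the reacting atoms C3, C8, C5, C9, O4 and C1 make up a ring of six atoms at the transition state. C1-O4 drops to a single bond, C3-C8 drops to a single bond, C5-C9 drops to a single bond, and C8-C5 rises to a double bond. In the product the spiro carbon stands as a one-atom bridge between C3 and C9.

Where is the fork, then? The bonds are the same on both paths, and the paths go by two names, endo and exo, with the dimethoxymethyl group as their reference group. The endo path leads to `COC(OC)[C@@H]1O[C@@H]2C=C[C@H]1C21CC1` and the exo path leads to `COC(OC)[C@@H]1O[C@H]2C=C[C@@H]1C21CC1`. We see the same atoms joined in the same order, and the two drawings differ in their stereo marks.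

What would one expect from the drawings alone? The forecaster reasoned that the saturated dimethoxymethyl carbon would offer the diene no conjugation. The forecaster judged that the choice would fall to weak contacts and to the room around the bridge. The forecaster thought that the two methylene groups of the cyclopropane would press on the exo group harder than the diene carbons would press on the endo group. The forecaster expected that the endo path would have the lower barrier. It also guessed the width of the gap between the two barriers.

Before we write any heights on the board, we note that energies are given in electronic energy at ωB97M-V/def2-TZVP//B3LYP-D3(BJ)/def2-SVP in the gas phase and a barrier is counted from the separated molecules, unless something else is named. On the ordering of the two barriers, the blind forecast that the endo path would have the lower barrier holds: the barrier in electronic energy above the separated molecules at ωB97M-V/def2-TZVP//B3LYP-D3(BJ)/def2-SVP in the gas phase on the endo path, 18.2 kcal/mol, is lower than that on the exo path, 20.7 kcal/mol. The blind forecast of 1.2 kcal/mol for the gap by which the endo path would lie below the other, both barriers taken in electronic energy above the separated molecules at ωB97M-V/def2-TZVP//B3LYP-D3(BJ)/def2-SVP in the gas phase, came out 1.3 kcal/mol too small, which counts as a hit.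

Stated for the fork as a whole, the endo path is favoured over the exo path, of the paths computed, and the barrier in electronic energy above the separated molecules at ωB97M-V/def2-TZVP//B3LYP-D3(BJ)/def2-SVP in the gas phase of the endo path lies 2.5 kcal/mol below that of the exo path.

Let us leave the heights for a moment and walk up to the saddle points themselves. When we speak of how far a bond has come, the bond orders are of Wiberg's kind, in the IAO basis, at B3LYP-D3(BJ)/def2-SVP. Where along the path do the two saddle points stand? We find that the transition state is central in both paths.

Of the two new bonds, the carbon-carbon one and the carbon-oxygen one, which has come further? We take the endo path and then the exo path: at the endo transition state, C3-C1 is further along than C9-O4, and C3-C1 is further along than C9-O4 at the exo transition state. Laying the two saddle points over each other on the board, we see that the two paths are about the same in the C3-C1 distance, the C9-O4 distance, the mean share of their change in bond order that the two forming bonds have made and the synchronicity, all at the transition state.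

Next we turn to the two products at the end of the paths, where the reaction energy in electronic energy between the separate, relaxed molecules of the two sides at ωB97M-V/def2-TZVP//B3LYP-D3(BJ)/def2-SVP in the gas phase on the exo path, -11.5 kcal/mol, and that on the endo path, -11.8 kcal/mol, are about the same.

One last pair of barriers goes on the board, and the barrier in electronic energy above the separated molecules at B3LYP-D3(BJ)/def2-SVP in the gas phase on the exo path, 17.2 kcal/mol, is higher than that on the endo path, 15.1 kcal/mol.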